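`O=[C:2]=[CH:3]Br.O=[N+]([O-])c1cccc([CH:9]=[O:6])c1>>O=[N+]([O-])c1cccc([C@@H:9]2[C@H:3](Br)[C:2](=O)[O:6]2)c1`

`O=[C:2]=[CH:3]Cl.O=[N+]([O-])c1cccc([CH:9]=[O:6])c1>>O=[N+]([O-])c1cccc([C@@H:9]2[C@H:3](Cl)[C:2](=O)[O:6]2)c1`

Each of the two reactions drawn here, read from left to right, is a [2+2] cycloaddition of a ketene with a carbonyl compound to a beta-lactone.

Single change between the two: the halogen on C3, bromine in the bromo member, chlorine in the chloro member. Everything else in the two drawings is identical, the aldehyde partner included. Each ketene is short: an unlabelled oxygen double-bonded to C2, and C2 double-bonded to C3, with C3 carrying one hydrogen and the halogen. The partner is an aromatic aldehyde: a benzene ring bearing the aldehyde carbon C9, which has one hydrogen and a double bond to O6, and a nitro group meta to that carbon. The nitro group stays well away from the reacting atoms and is untouched in both members.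

Two bonds form in each member: C3-C9 and C2-O6. Neither drawing has a bond cut outright. C3-C2 drops to a single bond, and C9-O6 drops to a single bond. C2 keeps its double bond to the unlabelled oxygen.

The changed group therefore sits directly on a reacting atom: C3 gains a bond to C9, and the halogen stays attached to C3 throughout.

Each product is a beta-lactone with a four-membered ring. That ring runs C9, C3, C2, O6 and back to C9. C3 bears the halogen and one hydrogen, C9 bears one hydrogen and the nitrophenyl ring, and C2 is the carbonyl carbon. C3 and C9 are drawn as stereocentres, with the same configuration marks in both members.

The kind of energy and the medium stay the same throughout: electronic energy, in the gas phase; the geometries come from B3LYP-D3(BJ)/def2-SVP for both levels; gaps of 1.0 kcal/mol or less are left uncalled; both members' barriers are counted from the separated molecules.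

For the bromo member the barrier at M06-2X/def2-TZVP is 20.7 kcal/mol, for the chloro member it is 19.0 kcal/mol; between the two lies a gap of 1.7 kcal/mol, the chloro member being the lower.

At ωB97M-V/def2-TZVP one finds a barrier of 20.3 kcal/mol for the bromo member and of 18.8 kcal/mol for the chloro member; between the two lies a gap of 1.5 kcal/mol, the chloro member being the lower.

The change from M06-2X/def2-TZVP to ωB97M-V/def2-TZVP moves the bromo member's barrier by -0.4 kcal/mol and the chloro member's by -0.2 kcal/mol; taken as the chloro member's barrier less the bromo member's, the gap is -1.7 kcal/mol at M06-2X/def2-TZVP and -1.5 kcal/mol at ωB97M-V/def2-TZVP, a move of 0.2 kcal/mol.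

Among 461 counted pairs that 357 reactions of the class form, by size, the median move is 1.0 kcal/mol for a barrier and 0.2 kcal/mol for a gap, and eight gaps of ten move by 0.6 kcal/mol or less; among the 335 pairs with a called gap at M06-2X/def2-TZVP the order is the same at ωB97M-V/def2-TZVP for 322, the other way round for none and too close to call for 13; the count takes in this pair too.

With a further pair of the class in view, the gap at M06-2X/def2-TZVP stands for the gap at ωB97M-V/def2-TZVP, give or take 0.6 kcal/mol in eight cases of ten; a barrier by itself moves by 1.0 kcal/mol in the median, at least twice as far as a gap (0.2 kcal/mol); none of these numbers says how accurate either level is.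

For this pair the gap's move is 0.2 kcal/mol: within the 0.6 kcal/mol that covers eight cases of ten; the order of the two holds, with the chloro member the lower at M06-2X/def2-TZVP as at ωB97M-V/def2-TZVP.

How often such an estimate holds was counted on some computed cases of the class; for further cases it may hold less often.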